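`[BH3-:1][NH3+:5].FC(F)[C:8](c1ccccc1Cl)=[O:9]>>[BH2:1][NH2:5].FC(F)[C@H:8](c1ccccc1Cl)[OH:9]`

`[BH3-:1][NH3+:5].FC(F)[C:8](c1ccncc1)=[O:9]>>[BH2:1][NH2:5].FC(F)[C@@H:8](c1ccncc1)[OH:9]`

One class holds both reactions shown: taken from left to right as drawn, either one is a transfer of two hydrogens from an amine borane to a carbonyl group.

The single change between the two structures is the ring on C8: a 2-chlorophenyl group in the 2-chlorophenyl member, a 4-pyridyl group in the 4-pyridyl member. Everything else in these notes goes for both members. Left-hand side: ammonia borane, with a formal minus charge on B1 and a formal plus charge on N5, beside a ketone whose carbonyl carbon C8 is doubly bonded to O9 and also bears a difluoromethyl group. Right-hand side: aminoborane, with both formal charges gone, beside a secondary alcohol. H1-C8 forms, and B1-H1 breaks. H5-O9 forms, and H5-N5 breaks. C8-O9 drops to a single bond. The changed group sits on C8 on both sides, so it stands directly on an atom whose bonds change. In the alcohol, C8 carries it alongside the former H1, O9 and the difluoromethyl group. The atoms that tell the two rings apart are further off: the chlorine is on the ring carbon next to the one bonded to C8, and the pyridine nitrogen is at the ring position opposite that carbon.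

Right-hand side less left-hand side, taken between the separate, relaxed molecules of the two sides: that is either member's reaction energy; reaction energies are ranked with their signs, the more negative being the lower, and not ranked at 1.0 kcal/mol or less apart; the same structures, those optimised at B3LYP-D3(BJ)/def2-SVP, are used at both levels; only the level changes; the reaction energies stay electronic and in the gas phase.

Taken at B3LYP-D3(BJ)/def2-SVP, the reaction energy is -27.6 kcal/mol in the 2-chlorophenyl member's case and -24.5 kcal/mol in the 4-pyridyl member's: the 2-chlorophenyl member is lower in reaction energy by 3.1 kcal/mol.

The 2-chlorophenyl member's reaction energy at ωB97M-V/def2-TZVP amounts to -30.0 kcal/mol, the 4-pyridyl member's to -27.4 kcal/mol, so that the 2-chlorophenyl member lies 2.6 kcal/mol lower.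

The difference, the 4-pyridyl member's reaction energy less the 2-chlorophenyl member's, is what a formal exchange would cost or give: the 4-pyridyl member's reaction forwards together with the 2-chlorophenyl member's backwards.

The shifts from B3LYP-D3(BJ)/def2-SVP to ωB97M-V/def2-TZVP are -2.4 kcal/mol (the 2-chlorophenyl member) and -2.9 kcal/mol (the 4-pyridyl member); with its sign, the difference is +3.1 kcal/mol before and +2.6 kcal/mol after the change, 0.5 kcal/mol apart.

For 271 pairs from 249 reactions of the class, this change of level shifts a reaction energy by 1.7 kcal/mol and the difference within a pair by 0.5 kcal/mol, median sizes; in eight pairs out of ten the difference changes by at most 1.3 kcal/mol; a lower member can be named at B3LYP-D3(BJ)/def2-SVP in 198 pairs: at ωB97M-V/def2-TZVP the same member is lower in 183, the other in none, and the call is too close in 15; this pair was itself counted.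

Given a further pair from this class, take the difference as it stands at B3LYP-D3(BJ)/def2-SVP and use that value at ωB97M-V/def2-TZVP: eight pairs out of ten stay within 1.3 kcal/mol; the ranking is kept in 183 of 198 ranked pairs; one reaction energy alone shifts by 1.7 kcal/mol in the median, at least double the 0.5 kcal/mol of a difference; the 1.3 kcal/mol reflects how the differences scatter, not how accurate either level is.

In this pair the difference changes by 0.5 kcal/mol, within the rule's 1.3 kcal/mol; at B3LYP-D3(BJ)/def2-SVP as at ωB97M-V/def2-TZVP, the lower reaction energy belongs to the 2-chlorophenyl member.

How often such an estimate holds was counted on some computed cases of the class; for further cases it may hold less often.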